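The bonds to be made and broken are read from `CC(C)(C)[CH:9]=[C:8]=O.O=[C:3]=[CH:7]F>>CC(C)(C)[C@@H:9]1[C:8](=O)[C@@H:7](F)[C:3]1=O`. The step drawn here, read from left to right, is a [2+2] cycloaddition of two ketenes to a cyclobutane-1,3-dione. The left side holds two separate ketenes, tert-butylketene and fluoroketene. In tert-butylketene, C9 carries one hydrogen and the tert-butyl group and is doubly bonded to C8, which also bears a doubly bonded oxygen. In fluoroketene, C7 carries one hydrogen and the fluorine and is doubly bonded to C3, which also bears a doubly bonded oxygen. The right side holds one molecule, a four-membered carbon ring with the atoms in the order C9, C8, C7, C3. Two bonds form, and each joins an atom of one ketene to an atom of the other. C9-C3 closes between the substituted carbon of tert-butylketene and the carbonyl carbon of fluoroketene. C8-C7 closes between the carbonyl carbon of tert-butylketene and the substituted carbon of fluoroketene. C9-C8 drops to a single bond, and C7-C3 drops to a single bond, with each pair of atoms still joined in the ring. C9 and C7 stand across the ring from each other, and both are drawn as stereocentres. One set of geometries, optimised at B3LYP-D3(BJ)/def2-SVP, serves both levels; by reaction energy is meant the difference between the separate, relaxed molecules of the two sides; the comparison is of electronic energies in the gas phase. From B3LYP-D3(BJ)/def2-SVP to B3LYP-D3(BJ)/def2-TZVP this step's reaction energy goes from -38.3 kcal/mol to -31.3 kcal/mol, a shift of +7.0 kcal/mol. Among the 52 steps counted for this class, shifts run from +6.0 kcal/mol to +8.0 kcal/mol in eight cases of ten, with a median of +6.9 kcal/mol; this step, not one of those counted, lies inside that span. On a further step of the class, add 6.9 kcal/mol to its reaction energy at B3LYP-D3(BJ)/def2-SVP to estimate the one at B3LYP-D3(BJ)/def2-TZVP, give or take 1.1 kcal/mol, that span's farthest reach from its median; the margin is on the shift between the two levels alone, not on how accurate either level is. For this step the rule yields -38.3 kcal/mol plus 6.9 kcal/mol, that is -31.4 kcal/mol; the calculation at B3LYP-D3(BJ)/def2-TZVP has -31.3 kcal/mol, a gap of 0.1 kcal/mol, inside the margin. On the same geometries the more reliable ωB97M-V/def2-TZVP gives this step a reaction energy of -37.8 kcal/mol.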